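I write the step down: `C1CO[B:8]([CH3:4])O1.C1COC([C:5](=[O:7])[OH:3])O1>>[CH4:4].C1COC([C:5]([O:7][B:8]2OCCO2)=[O:3])O1`. B8-O7 has to form. C4-H3 has to form. B8-C4 has to break. H3-O3 has to break. That is my list, and now I check it against the drawing. B8 stands in a five-membered ring between two oxygens, and it carries the methyl carbon C4. The acid carries H3 on O3, and O7 is its carbonyl oxygen. C5 is bonded to both of these oxygens. C4 leaves B8 and picks up H3, which gives methane. B8 ends up on O7. C5-O7 drops to a single bond. O3-C5 rises to a double bond. So the two oxygens of the acid trade roles: the carbonyl oxygen takes the boron, and the hydroxyl oxygen becomes the new carbonyl oxygen. I trace the loop: B8, O7, C5, O3, H3, C4, and back to B8. The transition state has a ring of six atoms. As drawn, from left to right, this step is a protonolysis of a carbon-boron bond by a carboxylic acid through a six-membered ring.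

Now the open questions. How high is this saddle point? How far does that number move when I keep the structures and change the level? Where does the path end?

I fix my terms before I quote anything: the level is ωB97M-V/def2-TZVP//B3LYP-D3(BJ)/def2-SVP in the gas phase, the energies are given in electronic energy and a barrier is counted from the separated molecules, unless something else is named. For this saddle point the calculation gives a barrier of 26.4 kcal/mol above the separated molecules, in electronic energy at ωB97M-V/def2-TZVP//B3LYP-D3(BJ)/def2-SVP in the gas phase.

Now I hold the structures still and swap the level. One set of structures, the saddle point and the minima on both sides as optimised at B3LYP-D3(BJ)/def2-SVP, gives a barrier in electronic energy above the separated molecules in the gas phase of 22.5 kcal/mol at B3LYP-D3(BJ)/def2-SVP, 25.8 kcal/mol at B3LYP-D3(BJ)/6-31G(d), 26.0 kcal/mol at M06-2X/def2-TZVP, 18.9 kcal/mol at PBE0-D3(BJ)/def2-SVP and 26.4 kcal/mol at ωB97M-V/def2-TZVP. I take the shifts one at a time, each against the level of the geometry. For the first comparison, in electronic energy in the gas phase, the change from B3LYP-D3(BJ)/def2-SVP to B3LYP-D3(BJ)/6-31G(d)//B3LYP-D3(BJ)/def2-SVP raises the barrier, counted from the separated molecules, by 3.3 kcal/mol. For the second, in electronic energy in the gas phase, the change from B3LYP-D3(BJ)/def2-SVP to M06-2X/def2-TZVP//B3LYP-D3(BJ)/def2-SVP raises the barrier, counted from the separated molecules, by 3.5 kcal/mol. For the third, in electronic energy in the gas phase, the change from B3LYP-D3(BJ)/def2-SVP to PBE0-D3(BJ)/def2-SVP//B3LYP-D3(BJ)/def2-SVP lowers the barrier, counted from the separated molecules, by 3.6 kcal/mol.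

That leaves the last question, so I compare the two minima. The path shows a -10.3 kcal/mol reaction energy between the minima at the two ends of the path, in electronic energy at B3LYP-D3(BJ)/def2-SVP in the gas phase. The path also shows a -10.8 kcal/mol reaction energy between the minima at the two ends of the path, in electronic energy at ωB97M-V/def2-TZVP//B3LYP-D3(BJ)/def2-SVP in the gas phase.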